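In the step `COC(=O)[C:2](/[CH:5]=[N:3]/Cc1ccccc1)=[N+:4]=[N-:8]>>COC(=O)[c:2]1[cH:5][n:3](Cc2ccccc2)[n:8][n:4]1`, C2 carries the methyl ester group and is also the carbon of the diazo group, whose nitrogens are N4, bonded to C2, and the terminal N8. Beside C2 stands C5, which bears one hydrogen and is doubly bonded to N3, and N3 bears the benzyl group. The reactant is an open chain running N8, N4, C2, C5, N3, with a diazo unit at one end and an imine unit at the other. Formal charges appear in the diazo unit alone: plus on N4, minus on N8. The two ends of the chain, N8 and N3, are not bonded to each other in the reactant. Joining them closes a ring. The product shows that ring: five atoms, two carbons and three nitrogens, in the sequence C2, C5, N3, N8, N4. The benzyl group stays on N3, now a ring nitrogen, the ester group stays on C2, and the hydrogen stays on C5. The product is a triazole and carries no formal charges. No atom enters or leaves, so product and reactant are isomers, and the whole change takes place among these five atoms. The two drawings give the bonds at stake: N3-N8 forms, as the one new bond, and nothing breaks. C5-C2, a single bond in the open chain, gains double-bond character, and N3-C5 and C2-N4 each drop to a single bond. How high is the barrier to this ring closure?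

No structure was relaxed in a solvent: each number there rests on single points at the gas-phase geometries and is set against the gas phase; energies are electronic, at B3LYP-D3(BJ)/def2-SVP, the barrier counted from the minimum at the reactant end of the path; 0.5 kcal/mol or less counts as about the same. In the calculation, the ring closure has a barrier of 6.9 kcal/mol in the gas phase. For acetonitrile, the conductor-like model leaves the barrier unchanged to the tenth of a kcal/mol; SMD lowers it by 0.6 kcal/mol: the first counts as about the same as in the gas phase. For toluene, the conductor-like model leaves the barrier unchanged to the tenth of a kcal/mol; SMD lowers it by 0.7 kcal/mol: the first counts as about the same as in the gas phase. In the conductor-like model the barrier comes out about the same in acetonitrile and in toluene: 0.0 kcal/mol apart. Charges are IAO charges. The labelled atoms are the diazo carbon C2, the diazo nitrogens N4 and N8, the imine carbon C5 and the imine nitrogen N3; at them N3-N8 forms and the bond orders of C5-C2, N3-C5 and N4-N8 change. Signs aside, the labelled atoms bear 0.21 e less charge at the transition state than at the reactant end of the path. Take 100 steps computed alike whose labelled atoms bear over 0.10 e less charge, signs aside, at the transition state: acetonitrile in the conductor-like model lowers the barrier in 31 of them, leaves it about the same in 35 and raises it in 34; this step is among the 35 with about the same barrier; in SMD acetonitrile lowers this step's barrier.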